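In `COC[C@H:3]1[CH:2]=[N:1][CH2:8]1>>COC/[CH:3]=[CH:2]/[N:1]=[CH2:8]` the bond to be broken is C3-C8, and no bond has to be made between atoms that start out unbonded. C3-C2 rises to a double bond, N1-C8 rises to a double bond, and C2-N1 drops to a single bond. The reactant is a four-membered ring of three carbon atoms and one nitrogen atom. Going round the ring, N1 is joined by a double bond to C2, C2 by a single bond to C3, C3 by a single bond to C8, and C8 by a single bond back to N1. The product has no ring: it is an open chain in which C8 is a terminal methylene carbon doubly bonded to N1, N1 is singly bonded to C2, and C2 is doubly bonded to C3. As drawn, from left to right, this step is a four-electron ring opening of a 1-azetine.

Atom by atom, the step takes the ring apart at one place. C8 starts with two ring neighbours, N1 and C3, and ends with N1 as its one neighbour other than hydrogen. C3 starts with C2, C8 and a substituent carbon as neighbours, and ends with C2 and that same substituent carbon. C8 carries two hydrogen atoms at both ends of the step, C2 carries one at both ends, and N1 carries no substituent at either end. C3 is the one substituted ring carbon. It carries a hydrogen atom and a methoxymethyl group, attached through that group's methylene carbon, so the ether oxygen stands one carbon away from C3. C3 is a stereocentre in the reactant as drawn; in the product it is a doubly bonded carbon with one hydrogen atom, and the stereocentre is gone. The drawn product is trans across C3-C2, with the methoxymethyl group on C3 and N1 on C2 on opposite sides. The methoxymethyl group keeps all its bonds as drawn, and it is the one group beyond hydrogen on the reacting atoms.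

A bond's progress is the share made of its change in Wiberg bond order from end to end of the path; the energies, electronic, in the gas phase, at B3LYP-D3(BJ)/def2-SVP, count from the minimum at the reactant end of the path. The barrier comes to 31.8 kcal/mol, the reaction energy to -8.0 kcal/mol. The saddle point in numbers: C3-C8 2.09 Å (bond order 0.60). There the breaking bond has come 42% of its way; in its class, 284 steps computed alike, the median is 46% and eight of ten lie between 44% and 50%: this step lies under the lower end of that span. Halved at the median of their reaction energies, -6.2 kcal/mol, these steps show a median of 45% at the saddle points of the more downhill half and of 47% in the other half: in this class the bonds have come less far at the saddle points of the more downhill steps; this step is of the more downhill half. Over 87 classes computed alike the classes' saddle points lie at a median of 27% in the most downhill third of the classes, by their median reaction energies (-107.9 kcal/mol to -31.5 kcal/mol), of 39% in the middle third and of 51% in the third at the uphill end (-9.5 kcal/mol to +39.7 kcal/mol); this step's class, at -6.2 kcal/mol, stands in the last third; for related steps textbooks know this direction, the more downhill the earlier the saddle point, as the Hammond postulate. Within 4 points of the median of this step's class: there lie eight of ten or more of its steps, and so much a next step of the class has to allow for; less far the more downhill that next step is.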